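The question is how high the barrier of the step below lies, and what that figure depends on. In `CCOC(=O)C[S:5]C`, S5 carries a methyl group and a methylene that joins it to the ester group. In `C[CH2:7][Cl:9]`, C7 is a primary carbon that bears Cl9 and has a methyl group next to it. The reaction as drawn is `CCOC(=O)C[S:5]C.C[CH2:7][Cl:9]>>CCOC(=O)C[S@+:5](C)[CH2:7]C.[Cl-:9]`. The S5-C7 bond forms and the C7-Cl9 bond breaks, so S5 ends with a positive formal charge and Cl9 ends as chloride. The step drawn here, read from left to right, is a bimolecular alkylation of a sulfide by an alkyl halide to a sulfonium salt.

From these structures the forecaster reasoned that the ester group would make S5 a somewhat poorer nucleophile than the sulfur of a simple sulfide. It reasoned that a primary C7 would favour backside attack, but that the neighbouring methyl group would hinder it a little. Chloride was expected to be a middling leaving group, and the polar medium was expected to help without making the cleavage cheap. The forecaster inferred its figure for the barrier from these points. For the reaction energy, the forecaster reasoned that turning two neutral molecules into a separated cation and anion would be costly even in a polar continuum. It expected the sulfonium cation to gain little from its substituents, and it thought the ester group would if anything work against the positive centre. The forecaster concluded that the products would lie above the separated reactants.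

Energies are given in electronic energy at ωB97M-V/def2-TZVP//B3LYP-D3(BJ)/ma-def2-SVP (with p functions on hydrogen) in a conductor-like polarizable continuum model of acetonitrile, unless something else is named, and a barrier is counted from the separated molecules; the geometries were optimised in that medium too. The saddle point of the step comes with a 24.4 kcal/mol barrier in electronic energy above the separated molecules at ωB97M-V/def2-TZVP//B3LYP-D3(BJ)/ma-def2-SVP (with p functions on hydrogen) in a conductor-like polarizable continuum model of acetonitrile. The blind forecast of 28.0 kcal/mol for the barrier in electronic energy above the separated molecules at ωB97M-V/def2-TZVP//B3LYP-D3(BJ)/ma-def2-SVP (with p functions on hydrogen) in a conductor-like polarizable continuum model of acetonitrile lies 3.6 kcal/mol over the calculated value. The complex of the two partners offers a second starting point, and from it the calculation gives a 26.5 kcal/mol barrier in electronic energy above the complex of the two partners at ωB97M-V/def2-TZVP//B3LYP-D3(BJ)/ma-def2-SVP (with p functions on hydrogen) in a conductor-like polarizable continuum model of acetonitrile.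

The two zeros can also be compared at the level that produced the geometries. Counted from the complex of the two partners the barrier in electronic energy at B3LYP-D3(BJ)/ma-def2-SVP (with p functions on hydrogen) in a conductor-like polarizable continuum model of acetonitrile is 2.9 kcal/mol higher than counted from the separated molecules. One caution: in a basis of this size each partner borrows the other's basis functions once the two are close, which lowers the complex and the transition state by a few kcal/mol against the separated molecules (basis-set superposition).

The next question is what the level of theory contributes. With the saddle point and the minima on both sides kept as optimised at B3LYP-D3(BJ)/ma-def2-SVP (with p functions on hydrogen), the barrier in electronic energy above the separated molecules in a conductor-like polarizable continuum model of acetonitrile comes to 15.6 kcal/mol at B3LYP-D3(BJ)/ma-def2-SVP (with p functions on hydrogen), 21.7 kcal/mol at PBE0-D3(BJ)/def2-TZVP, 24.6 kcal/mol at ωB97X-D/def2-TZVP and 24.4 kcal/mol at ωB97M-V/def2-TZVP.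

Last comes the medium, with the geometries kept as they are. Going from the gas phase to a conductor-like polarizable continuum model of acetonitrile at B3LYP-D3(BJ)/ma-def2-SVP (with p functions on hydrogen), both on the geometries optimised in a conductor-like polarizable continuum model of acetonitrile, in electronic energy, lowers the barrier, counted from the separated molecules, by 11.7 kcal/mol. For a second medium, going from the gas phase to a conductor-like polarizable continuum model of dichloromethane at B3LYP-D3(BJ)/ma-def2-SVP (with p functions on hydrogen), both on the geometries optimised in a conductor-like polarizable continuum model of acetonitrile, in electronic energy, lowers the barrier, counted from the separated molecules, by 10.3 kcal/mol. And for a third, going from the gas phase to a conductor-like polarizable continuum model of water at B3LYP-D3(BJ)/ma-def2-SVP (with p functions on hydrogen), both on the geometries optimised in a conductor-like polarizable continuum model of acetonitrile, in electronic energy, lowers the barrier, counted from the separated molecules, by 12.0 kcal/mol.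

Where the step leads is the final question. The path ends with a reaction energy in electronic energy between the minima at the two ends of the path at ωB97M-V/def2-TZVP//B3LYP-D3(BJ)/ma-def2-SVP (with p functions on hydrogen) in a conductor-like polarizable continuum model of acetonitrile that comes to -2.3 kcal/mol. The same pair of minima shows a reaction energy in electronic energy between the minima at the two ends of the path at B3LYP-D3(BJ)/ma-def2-SVP (with p functions on hydrogen) in a conductor-like polarizable continuum model of acetonitrile that comes to -6.5 kcal/mol. The calculation also reports a reaction energy in electronic energy between the separate, relaxed molecules of the two sides at ωB97M-V/def2-TZVP//B3LYP-D3(BJ)/ma-def2-SVP (with p functions on hydrogen) in a conductor-like polarizable continuum model of acetonitrile that comes to 3.5 kcal/mol. The blind forecast of 15.0 kcal/mol for the reaction energy in electronic energy between the separate, relaxed molecules of the two sides at ωB97M-V/def2-TZVP//B3LYP-D3(BJ)/ma-def2-SVP (with p functions on hydrogen) in a conductor-like polarizable continuum model of acetonitrile lies 11.5 kcal/mol over the calculated value.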